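The 1,3-dioxolan-2-yl member: `[N-:4]=[N+:6]=[O:8].C/[CH:9]=[CH:1]\C1OCCO1>>C[C@H:9]1[O:8][N:6]=[N:4][C@H:1]1C1OCCO1`

The cyanomethyl member: `[N-:4]=[N+:6]=[O:8].C/[CH:9]=[CH:1]\CC#N>>C[C@H:9]1[O:8][N:6]=[N:4][C@H:1]1CC#N`

Taken from left to right as drawn, each of the two reactions is a 1,3-dipolar cycloaddition of nitrous oxide to an alkene.

In both the 1,3-dioxolan-2-yl member and the cyanomethyl member, the left-hand side holds the same nitrous oxide, with its chain N4, N6, O8, and an alkene whose double bond joins C9 and C1, with a methyl group on C9. The right-hand side of each is one molecule, a ring of five atoms running C9, O8, N6, N4, C1 and back to C9. Two bonds stand on the right that the left lacks: O8-C9 and N4-C1, each a new bond between the two molecules of the left-hand side. Two double bonds of the left-hand side are gone: C9-C1 drops to a single bond, and O8-N6 drops to a single bond. The formal charges on N4 and N6 are gone as well.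

The one group that differs stands on C1. In the 1,3-dioxolan-2-yl member it is a ring of five atoms, two of them oxygen, attached to C1 through the carbon between those two oxygens. In the cyanomethyl member it is a methylene carbon attached to C1 and carrying a cyano group. On both sides of each reaction the group sits right on C1, an atom whose bonds change: an alkene carbon on the left, a carbon of the new ring on the right.

Right-hand side less left-hand side, taken between the separate, relaxed molecules of the two sides: that is either member's reaction energy; reaction energies are ranked with their signs, the more negative being the lower, and not ranked at 1.0 kcal/mol or less apart; what is compared throughout is the electronic reaction energy at B3LYP-D3(BJ)/def2-SVP; reactants and products keep their gas-phase structures, and the solvent model is applied to these in a single-point calculation.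

The reaction energies in the gas phase are -11.5 kcal/mol (the 1,3-dioxolan-2-yl member) and -8.6 kcal/mol (the cyanomethyl member), so that the 1,3-dioxolan-2-yl member lies 2.9 kcal/mol lower.

The 1,3-dioxolan-2-yl member's reaction energy in a conductor-like polarizable continuum model of acetonitrile amounts to -12.3 kcal/mol, the cyanomethyl member's to -10.4 kcal/mol: a difference of 1.9 kcal/mol, and the 1,3-dioxolan-2-yl member lies lower.

On paper, the cyanomethyl member's reaction forwards and the 1,3-dioxolan-2-yl member's backwards add up to an exchange, whose energy is the cyanomethyl member's reaction energy less the 1,3-dioxolan-2-yl member's.

The step from the gas phase to the conductor-like model of acetonitrile changes the reaction energy of the 1,3-dioxolan-2-yl member by -0.8 kcal/mol and that of the cyanomethyl member by -1.8 kcal/mol; that takes the difference from +2.9 kcal/mol to +1.9 kcal/mol: a change of 1.0 kcal/mol.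

From 211 reactions of this class 242 pairs were formed and counted: the median shift of a reaction energy is 1.8 kcal/mol in size, the median change of a difference 0.6 kcal/mol; eight in ten differences change by 1.3 kcal/mol or less; for the 177 pairs that can be ranked in the gas phase, the ranking in the conductor-like model of acetonitrile is the same in 161, reversed in 1 and too close to call in 15; this pair was itself counted for the class.

For one more pair from the class, the difference in the gas phase is kept as the estimate in the conductor-like model of acetonitrile, with 1.3 kcal/mol either way covering eight cases out of ten; of the 177 ranked pairs the ranking survives in 161; single reaction energies are shifted at least twice as much, 1.8 kcal/mol against 0.6 kcal/mol in the median; what is measured is the change of medium, not the error of the continuum model.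

For this pair the rule is off by 1.0 kcal/mol, a miss within the 1.3 kcal/mol that covers eight pairs in ten; the ranking is the same both times: the 1,3-dioxolan-2-yl member lies lower in the gas phase and in the conductor-like model of acetonitrile.

How often such an estimate holds was counted on some computed cases of the class; for further cases it may hold less often.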